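Note to self, start from the drawing of `C#[C:5][C:4](=C)/[N:2]=[CH:6]/C>>C=[C:4]=[N+:2]=[C-:6]C.C#[CH:5]`: C4 carries a methylene end and, through C5, the ethynyl group, and C6 carries a methyl group and H6. Sorted by what happens to the bonds, this step stands with steps that start from one molecule, from two public data sets, recomputed at one level, in which likewise a carbon-hydrogen bond forms, a carbon-carbon bond breaks, a carbon-hydrogen bond breaks and a carbon-nitrogen single bond becomes a double bond. In the steps of one class the same bonds change and the same ones share an atom; the members have at most 9 non-hydrogen atoms.

Now this step. The reactant is one open chain with N2 in the middle, joined to C4 by a single bond and to C6 by a double bond, an imine unit. C4 has three neighbours: N2, C5 and the methylene carbon, the last by a double bond. C5 is the inner carbon of a terminal alkyne. H6 is the one hydrogen on C6. Counting along the bonds, three atoms lie between C5 and H6: C4, N2 and C6.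

Two bonds break and one forms. C6-H6 breaks and C5-H6 forms, which puts H6 on the alkyne carbon. C4-C5 breaks, and that cuts the ethynyl group off C4. The ethynyl group and H6 make up the small product, acetylene. C4-N2 rises to a double bond. One molecule gives two.

New in the large product is the unbroken run of three double bonds from the methylene carbon through C4 and N2 to C6. C4 now has two neighbours, N2 bears a formal positive charge, and C6 bears a formal negative charge.

In this class one molecule passes through the saddle point; its barriers here are measured from the minimum at the reactant end of the path, at B3LYP-D3(BJ)/def2-SVP, on that level's own geometries and harmonic frequencies, the gas ideal at 1 atm, 298.15 K. Zero-point energy, thermal enthalpy and entropy all change on the way up; the first two changes, and minus the temperature times the third, make the electronic barrier a free energy of activation. This step's barrier is 76.0 kcal/mol in electronic energy and 71.6 kcal/mol in free energy: a correction of -4.4 kcal/mol. The entropy term alone comes to -1.0 kcal/mol: a single molecule keeps its translation and nearly all its rotation on the way to the saddle point. 38 steps of the class are counted: their median correction is -5.9 kcal/mol, and four of five run from -7.3 kcal/mol to -3.7 kcal/mol; this step's correction lies inside that range. To estimate a further step of this class, take 5.9 kcal/mol off its electronic barrier and expect to be within 2.2 kcal/mol, as for at least four in five counted steps. What the median correction gives here, 70.1 kcal/mol, misses the computed 71.6 kcal/mol by 1.5 kcal/mol: inside the margin.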